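`CC=[C:9]1[O:1][O:5]1`

Student: If a paper quotes a barrier for opening this little peroxide ring, how far does that number depend on the level named beside it?

Tutor: Start with the bonds. C9-O5 breaks, and C9-O1 rises to a double bond; the link between O1 and O5 stays as it is. You can read that straight from the labelled drawing, `CC=[C:9]1[O:1][O:5]1>>CC=[C:9]=[O+:1][O-:5]`. In the reactant `CC=[C:9]1[O:1][O:5]1`, C9 sits in a three-membered ring with the two oxygen atoms and carries a double bond to the carbon chain outside that ring. In the product `CC=[C:9]=[O+:1][O-:5]` the ring is gone. C9 now holds two double bonds, one to the chain and one to O1, while O1 is drawn with a positive formal charge and O5, now bonded to O1 alone, with a negative one. A neutral ring has become an open chain with separated formal charges.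

That leaves questions which the drawings cannot answer. How high is the climb to the saddle point? How much energy separates the two ends of the path? And what does each level say when it is given the same structures?

Before any energy, the convention: unless something else is named, an energy here is an electronic energy at B3LYP-D3(BJ)/def2-SVP in the gas phase, and a barrier is counted from the minimum at the reactant end of the path. The saddle point and the minima on both sides were optimised there, and every other level is a single point on those structures.

For the geometry's own level the calculation finds a barrier in electronic energy above the minimum at the reactant end of the path at B3LYP-D3(BJ)/def2-SVP in the gas phase that comes to 49.1 kcal/mol. Between the open chain and the ring it places a reaction energy in electronic energy between the minima at the two ends of the path at B3LYP-D3(BJ)/def2-SVP in the gas phase that comes to 39.8 kcal/mol.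

Now to the nearest relative among the other levels. This gives a barrier in electronic energy above the minimum at the reactant end of the path at B3LYP/def2-SVP//B3LYP-D3(BJ)/def2-SVP in the gas phase that comes to 49.1 kcal/mol. On what separates these two levels, at B3LYP-D3(BJ)/def2-SVP, in electronic energy, the D3(BJ) dispersion term moves the barrier, counted from the minimum at the reactant end of the path, by 0.0 kcal/mol, which counts as about the same.

Next come the two levels with the other basis set. The first of them yields a barrier in electronic energy above the minimum at the reactant end of the path at M06-2X/def2-TZVP//B3LYP-D3(BJ)/def2-SVP in the gas phase that comes to 51.2 kcal/mol, along with a reaction energy in electronic energy between the minima at the two ends of the path at M06-2X/def2-TZVP//B3LYP-D3(BJ)/def2-SVP in the gas phase that comes to 42.0 kcal/mol. Set against the geometry's own level, in electronic energy in the gas phase, the change from B3LYP-D3(BJ)/def2-SVP to M06-2X/def2-TZVP//B3LYP-D3(BJ)/def2-SVP raises the barrier, counted from the minimum at the reactant end of the path, by 2.1 kcal/mol.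

The second of them returns a barrier in electronic energy above the minimum at the reactant end of the path at ωB97M-V/def2-TZVP//B3LYP-D3(BJ)/def2-SVP in the gas phase that comes to 48.3 kcal/mol, and for the two ends of the path a reaction energy in electronic energy between the minima at the two ends of the path at ωB97M-V/def2-TZVP//B3LYP-D3(BJ)/def2-SVP in the gas phase that comes to 41.6 kcal/mol. For your question about the quoted number, in electronic energy in the gas phase, the change from B3LYP-D3(BJ)/def2-SVP to ωB97M-V/def2-TZVP//B3LYP-D3(BJ)/def2-SVP moves the barrier, counted from the minimum at the reactant end of the path, by 0.9 kcal/mol, which counts as about the same.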